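`C/[C:3]([CH3:1])=[CH:8]/[N-:4][N+:2]#[C:9]C1OCCO1`

Where, between the carbon it leaves and the carbon it reaches, does the hydrogen H1 stand at the transition state of this step? The step as drawn is `C/[C:3]([CH3:1])=[CH:8]/[N-:4][N+:2]#[C:9]C1OCCO1>>C[C:3](=[CH2:1])/[CH:8]=[N:4]\[N:2]=[CH:9]\C1OCCO1`. The step drawn here, read from left to right, is a [1,6] shift of hydrogen from a methyl group, cis to the dipole on the far carbon of the vinyl group, to the nitrile carbon of an N-vinyl nitrile imine, giving an azine. This shift is one of two rival steps of this nitrile imine, and this calculation does not show it to beat the other, ring closure to a 4H-pyrazole.

In the reactant, N4 carries a formal negative charge and N2 a formal positive charge, and the chain runs from C3 through C8, N4 and N2 to C9. C3 bears two methyl groups, and C1 is the carbon of one of them. C9 bears a ring substituent. That ring has five members, two of them oxygen. As drawn, one bond forms, H1-C9, and one breaks, H1-C1. The chain between these two carbons rearranges in the same step: C1-C3 rises to a double bond, C3-C8 drops to a single bond, C8-N4 rises to a double bond, and N2-C9 goes from a triple to a double bond. The formal charges disappear, and the product is a neutral azine.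

Two questions stand open. How long are the two bonds to H1 at the saddle point? Has one of them come further than the other?

By bond order is meant the Wiberg bond order in the IAO basis, by charge the IAO charge, at B3LYP-D3(BJ)/def2-SVP. The optimised structure, with a single imaginary frequency of 1265i cm-1, has H1-C9 at 1.36 Å and H1-C1 at 1.35 Å at the transition state. The hydrogen sets out from an H1-C1 distance of 1.10 Å at the reactant end of the path and arrives at an H1-C9 distance of 1.10 Å at the product end of the path. In terms of bond order, H1-C1 has covered 50% of the way to its product bond order at the transition state, and H1-C9 has covered 48% of the way to its product bond order. At the transition state, H1-C1 and H1-C9 are about equally far along. The chain between the two carbons carries a bond order of 1.29 for C1-C3 at the transition state, a bond order of 1.48 for C3-C8 and a bond order of 1.33 for C8-N4. Along the reaction coordinate, the transition state is central, and the path runs in one stage.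

What does reaching this point cost, and where does the step end? Here energies are given in electronic energy at ωB97M-V/def2-TZVP//B3LYP-D3(BJ)/def2-SVP in the gas phase and a barrier is counted from the minimum at the reactant end of the path, unless something else is named. The calculation places the climb at a 23.0 kcal/mol barrier above the minimum at the reactant end of the path, in electronic energy at ωB97M-V/def2-TZVP//B3LYP-D3(BJ)/def2-SVP in the gas phase. The path closes with a -27.5 kcal/mol reaction energy between the minima at the two ends of the path, in electronic energy at ωB97M-V/def2-TZVP//B3LYP-D3(BJ)/def2-SVP in the gas phase.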